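`C[C:2]1=[C:10](Br)[C@@H:4]2[C:3](=O)[O:6][C@H:8]1[C:9](C(F)(F)F)=[CH:11]2>>O=[C:3]=[O:6].C[c:2]1[cH:8][c:9](C(F)(F)F)[cH:11][cH:4][c:10]1Br`

`CO[C:9]1=[CH:11][C@H:4]2[C:3](=O)[O:6][C@@H:8]1[C:2](C)=[C:10]2Br>>CO[c:9]1[cH:11][cH:4][c:10](Br)[c:2](C)[cH:8]1.O=[C:3]=[O:6]`

Taken from left to right as drawn, each of the two reactions is a retro-Diels-Alder loss of carbon dioxide from the bicyclic adduct of a 2-pyrone and an alkyne.

One group separates the two: C9 carries a trifluoromethyl group in the trifluoromethyl member and a methoxy group in the methoxy member. On the left-hand side of each reaction stands a single molecule, a six-membered carbon ring of C2, C8, C9, C11, C4 and C10, with double bonds at C10-C2 and C11-C9 and a bridge from C4 to C8 through the carbonyl carbon C3 and the ring oxygen O6. On the right-hand side stand two molecules: carbon dioxide, made up of C3, O6 and the carbonyl oxygen, and a benzene ring built from the six ring carbons. Two bonds are gone, C4-C3 and C8-O6, and with them the bridge. No pair of atoms that stands apart on the left-hand side is joined on the right-hand side. O6-C3 rises to a double bond. C4-C11, C4-C10, C9-C8 and C8-C2 each gain double-bond character as bonds of the benzene ring. C11-C9 and C10-C2, drawn double on the left-hand side, are ring bonds of that benzene ring on the right-hand side. On the left-hand side the changed group sits on C9, next to C8, the bridgehead whose bond to O6 breaks, and two ring bonds away from C4 by way of C11. On the right-hand side it sits on the same carbon, now a benzene ring carbon next to C8 and C11, with C3 and O6 in the separate carbon dioxide molecule.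

A difference of 1.0 kcal/mol or less is too close to call; above that, the lower reaction energy is the more negative or less positive one; the four numbers rest on the structures optimised in the gas phase; the four reaction energies are electronic energies, computed at B3LYP-D3(BJ)/def2-SVP; for both members the reaction energy is taken between the separate, relaxed molecules of the two sides, right-hand side less left-hand side.

Taken in the gas phase, the reaction energy is -46.2 kcal/mol in the trifluoromethyl member's case and -44.3 kcal/mol in the methoxy member's; the two differ by 1.9 kcal/mol, with the trifluoromethyl member the lower.

In a conductor-like polarizable continuum model of toluene, -44.7 kcal/mol is computed as the reaction energy of the trifluoromethyl member, -43.0 kcal/mol as that of the methoxy member; the two differ by 1.7 kcal/mol, with the trifluoromethyl member the lower.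

On paper, the methoxy member's reaction forwards and the trifluoromethyl member's backwards add up to an exchange, whose energy is the methoxy member's reaction energy less the trifluoromethyl member's.

From the gas phase to the conductor-like model of toluene, +1.5 kcal/mol is the shift of the trifluoromethyl member's reaction energy and +1.3 kcal/mol that of the methoxy member's; the difference between the two changes by 0.2 kcal/mol, from +1.9 kcal/mol to +1.7 kcal/mol.

Within the class (329 counted pairs from 247 reactions), signs aside, the median is 1.6 kcal/mol for a reaction energy's shift and 0.1 kcal/mol for a difference's change, and 0.3 kcal/mol bounds the change in eight pairs out of ten; a lower member can be named in the gas phase in 250 pairs: in the conductor-like model of toluene the same member is lower in 242, the other in none, and the call is too close in 8; the pairs counted for the class include this pair.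

For a pair of the class that was not counted, take the difference as it stands in the gas phase and use that value in the conductor-like model of toluene: eight pairs out of ten stay within 0.3 kcal/mol; the ranking is kept in 242 of 250 ranked pairs; for a single reaction energy the median shift is 1.6 kcal/mol: at least twice a difference's 0.1 kcal/mol; whether the continuum model is right in itself, these counts do not say.

In this pair the difference changes by 0.2 kcal/mol, within the rule's 0.3 kcal/mol; in the gas phase as in the conductor-like model of toluene, the lower reaction energy belongs to the trifluoromethyl member.

How often such an estimate holds was counted on some computed cases of the class; for further cases it may hold less often.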